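Which groups sit on or next to the reacting atoms? They can be read off the drawing: `[CH:7]#[N+:3][NH-:1].CCOC(=O)/[CH:9]=[CH:8]/C>>CCOC(=O)[C@@H:9]1[CH:7]=[N:3][NH:1][C@H:8]1C`.

The step drawn here, read from left to right, is a 1,3-dipolar cycloaddition of a nitrile imine to an alkene.

What does each molecule bring? In the first, C7 bears one hydrogen and is triple-bonded to N3, which has a formal positive charge and no hydrogen. N3 is bonded to N1, which bears one hydrogen and a formal negative charge. In the second, C9 bears the ethyl ester group and one hydrogen, C8 bears a methyl group and one hydrogen, and the double bond C9-C8 is drawn trans.

What stands on the product side? One molecule with no formal charges and a ring of five atoms, which runs C9, C7, N3, N1, C8 and back to C9. C9 and C8 are both drawn as stereocentres.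

Which bonds differ between the two sides? Two bonds are new: C7-C9 and N1-C8. None is gone outright. C9-C8 drops to a single bond, and C7-N3, drawn triple on the reactant side, is drawn double in the ring.

All energies are electronic energies in the gas phase; the two levels differ in how the energy is computed, not in the structures: the geometries are those of B3LYP-D3(BJ)/def2-SVP; reaction energies are differences between the separate, relaxed molecules of the two sides.

At B3LYP/def2-SVP this step's reaction energy is -54.3 kcal/mol; at B3LYP-D3(BJ)/def2-SVP it is -60.4 kcal/mol; the shift is -6.1 kcal/mol.

Within the class, over 323 counted steps, the median shift is -7.1 kcal/mol and eight of ten fall between -9.2 kcal/mol and -5.6 kcal/mol; this step is among those counted and lies inside that span.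

As to a further step of the class, take 7.1 kcal/mol off its reaction energy at B3LYP/def2-SVP to estimate the one at B3LYP-D3(BJ)/def2-SVP, with a margin of 2.1 kcal/mol, that span's farthest reach from its median; what the margin covers is the shift's spread among the counted steps, not the error of either level.

Worked on this step, -54.3 kcal/mol less 7.1 kcal/mol makes -61.4 kcal/mol; at B3LYP-D3(BJ)/def2-SVP the calculation gives -60.4 kcal/mol, a gap of 1.0 kcal/mol, inside the margin.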